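Let us begin with what the forecaster has in front of it and what it lacks. It sees the two drawn molecules, the product, the list of bonds that change, the method and the medium. It sees no energy, no distance, no bond order. We put the same drawings on the board: `C[C:7]#[N+:4][O-:6].CO/[CH:9]=[CH:5]/C#N>>CO[C@H:9]1[C:7](C)=[N:4][O:6][C@@H:5]1C#N`. To fix the names, partner A is `C[C:7]#[N+:4][O-:6]`, which bears N4, O6 and C7, and partner B is `CO/[CH:9]=[CH:5]/C#N`, which bears C5 and C9. In partner A the methyl-bearing carbon C7 is triply bonded to N4, which carries the formal positive charge, and O6 carries the formal negative charge. In partner B the methoxy group stands on C9 and the cyano group on C5, on opposite sides of the double bond. The product `CO[C@H:9]1[C:7](C)=[N:4][O:6][C@@H:5]1C#N` is a ring of five atoms. Two bonds form, C7-C9 and O6-C5.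

Now the reasoning from the structures alone. The forecaster reasoned that both new bonds would close in a single transition state, though to unequal extents. It thought that the carbon end of the dipole would bond more strongly, and that the oxygen end would bond more reluctantly. So the forecaster expected the carbon-carbon contact to be the shorter of the two at the saddle point, and it expected the carbon-oxygen contact to be the longer one. On the barrier, the forecaster argued that methoxy and cyano would push and pull across the alkene, and that this pairing of ends should be the electronically less natural one. It therefore expected a barrier somewhat above that of an unactivated alkene, yet it expected the barrier to remain moderate since the dipole was thought to be small and the reaction strongly exothermic. The forecaster judged that the methyl group on C7 would add only some resistance. On the position of the saddle point, the forecaster reasoned that long forming bonds and the exothermicity would pull it toward the reactant side, but its committed guess was a central transition state.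

We turn to the calculation, geometry before energy. The reacting atoms close a ring of five atoms at the saddle point, and the optimised structure there shows a C7-C9 distance of 2.04 Å at the transition state. The forecast of 2.20 Å for C7-C9 was 0.16 Å too long. For scale, the finished ring has a C7-C9 distance of 1.52 Å at the product end of the path. The other contact is the one to oxygen, where we find an O6-C5 distance of 2.32 Å at the transition state. On that distance, the forecast of 2.40 Å for O6-C5 was 0.08 Å too long, which counts as a hit. At the end of the path the same pair of atoms shows an O6-C5 distance of 1.44 Å at the product end of the path. The vibration that carries the system over the top has a single imaginary frequency of 502i cm-1, and within it C7-C9 makes up 77% of the stretching of the two forming bonds in the imaginary mode.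

What does it cost to get there? A word on conventions: energies are given in electronic energy with zero-point energy at ωB97M-V/def2-TZVP//B3LYP-D3(BJ)/def2-SVP in the gas phase, unless something else is named, and a barrier is counted from the separated molecules. We can split the climb into what each molecule pays to change shape and what the pair gets back: the 23.3 kcal/mol of electronic energy to distort partner A, the 8.9 kcal/mol of electronic energy to distort partner B and the electronic interaction energy of -17.8 kcal/mol between them add up to the barrier of 14.4 kcal/mol in electronic energy above the separated molecules at B3LYP-D3(BJ)/def2-SVP in the gas phase. Between the two payments, the electronic distortion energy of partner A at B3LYP-D3(BJ)/def2-SVP in the gas phase, 23.3 kcal/mol, is larger than that of partner B, 8.9 kcal/mol. With the refined energies and the zero-point term, the calculation arrives at a barrier in electronic energy with zero-point energy above the separated molecules at ωB97M-V/def2-TZVP//B3LYP-D3(BJ)/def2-SVP in the gas phase that comes to 20.1 kcal/mol. Set against this number, the blind forecast of 13.5 kcal/mol for the barrier in electronic energy with zero-point energy above the separated molecules at ωB97M-V/def2-TZVP//B3LYP-D3(BJ)/def2-SVP in the gas phase was 6.6 kcal/mol too low. Beyond the saddle point lies the ring, with a reaction energy of -33.0 kcal/mol in electronic energy with zero-point energy between the separate, relaxed molecules of the two sides at ωB97M-V/def2-TZVP//B3LYP-D3(BJ)/def2-SVP in the gas phase.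

The remaining question is where along the way the saddle point stands. For that we count bonding, and bond orders are Wiberg bond orders in the IAO basis, at B3LYP-D3(BJ)/def2-SVP. By this count C7-C9 has made 41% of its change in bond order at the transition state, while O6-C5 has made 24% of its change in bond order. On average the two forming bonds stand at 33% of their change in bond order. As to the position of the saddle point, the blind forecast that the transition state would be central does not hold: the saddle point is early.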